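Which groups sit on or next to the reacting atoms of `C/[N:1]=[C:9](\C(F)F)[O:4][C:6](C)=O>>C[N:1]([C:9](C(F)F)=[O:4])[C:6](C)=O`? The step drawn here, read from left to right, is a Mumm rearrangement.

What does the reactant `C/[N:1]=[C:9](/[O:4][C:6](C)=O)C(F)F` carry at those atoms? N1 bears a methyl group and stands in a double bond to C9. C9 bears a difluoromethyl group and is also joined to O4. O4 links C9 to C6, the carbonyl carbon of an acetyl group. C6 bears a methyl group and an unlabelled oxygen in a double bond. The four reacting atoms N1, C9, O4 and C6 thus lie in one open chain, with C9 and O4 between N1 and C6.

Which bonds change? One bond forms and one breaks. N1-C6 forms. O4-C6 breaks. The acetyl group therefore passes from O4 to N1 within the one molecule. Two further bonds change their order as drawn: C9-O4 rises to a double bond, and C9-N1 drops to a single bond.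

What is new in the product `C[C:6](=O)[N:1](C)[C:9](=[O:4])C(F)F`? It is an imide. N1 now bears three carbon groups: the methyl group, the acetyl group and the difluoroacetyl group. O4 is now a carbonyl oxygen on C9.

What stays as it was? Both methyl groups, the difluoromethyl group and the carbonyl oxygen on C6 keep their bonds as drawn. Both sides are neutral and open-chain, and each holds the same atoms.

Counted from the reactant at its lowest located minimum: electronic energies, gas phase, geometries from B3LYP-D3(BJ)/def2-SVP throughout. 19.2 kcal/mol at B3LYP-D3(BJ)/def2-SVP, 21.6 kcal/mol at ωB97M-V/def2-TZVP: this step's barrier moves by +2.4 kcal/mol between the two. Over 96 steps of the class, computed alike, that change has a median of +1.9 kcal/mol; its middle eight tenths run from +0.8 kcal/mol to +2.7 kcal/mol: this step lies inside that span. Add the class's median to a barrier at B3LYP-D3(BJ)/def2-SVP: in eight of ten or more of these steps the sum lay within 1.1 kcal/mol of the barrier at ωB97M-V/def2-TZVP; on a next step of the class allow for as much. For this step too the sum came within the allowance: 21.1 kcal/mol, 0.5 kcal/mol from its barrier at ωB97M-V/def2-TZVP; taken as it is, the barrier at B3LYP-D3(BJ)/def2-SVP misses that at ωB97M-V/def2-TZVP by 2.4 kcal/mol; this step is itself among the 96 steps counted.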